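The question is how the bonds of the step below change along its path, and the answer starts from the structures. At the reactant end of the path stand two partners, the anion `[SH-]` and the cation `C[S+](C)CC1CC1`, each with its bonds as drawn. With labels on the reacting atoms, the reaction is `[SH-:4].C[S+:5](C)[CH2:3]C1CC1>>C1CC1[CH2:3][SH:4].C[S:5]C`. The step drawn here, read from left to right, is a bimolecular nucleophilic substitution at an onium salt by an anion.

S4 bears the negative formal charge and one hydrogen. S5 bears the positive formal charge and three carbon groups: two methyl groups and the methylene carbon C3. C3 is also bonded to a cyclopropane ring and carries two hydrogens on both sides of the arrow. The ring has three carbon atoms and is drawn alike on both sides. On the right of the arrow, S4 is bonded to C3 and keeps its hydrogen, while S5 carries its two methyl groups and stands neutral. The three atoms S4, C3 and S5 are the ones at which the drawing differs. Two bonds change: S4-C3 forms and C3-S5 breaks.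

Following them along the path calls for a convention of energies and of bond measures. Energies are given in electronic energy at B3LYP-D3(BJ)/ma-def2-SVP (with p functions on hydrogen) in a conductor-like polarizable continuum model of acetonitrile and a barrier is counted from the complex of the two partners, unless something else is named; the geometries were optimised in that medium too. By bond order is meant the Wiberg bond order in the IAO basis, by charge the IAO charge. The path has a single stage.

On the climb, the atoms to look at are S4, C3 and S5: 25% into the stretch of the path in which the bonds change, the electronic energy at B3LYP-D3(BJ)/ma-def2-SVP (with p functions on hydrogen) in a conductor-like polarizable continuum model of acetonitrile stands at 15.5 kcal/mol above the complex of the two partners; S4-C3 is 2.90 Å long (bond order 0.16), C3-S5 is 2.23 Å long (0.64).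

Where does the transition state lie on the path? 41% of the stretch of the path in which the bonds change lies before the transition state. And judged by the bonds, is it early, central or late? Early or late is judged here by the bond orders: on average the two forming and breaking bonds have come 43% of their way at the transition state (early under 40%, late over 60%), which makes it central; the place on the way, in per cent of the stretch, is a second measure. How high is the transition state? The calculation gives a barrier of 17.4 kcal/mol at B3LYP-D3(BJ)/ma-def2-SVP (with p functions on hydrogen) in a conductor-like polarizable continuum model of acetonitrile, in electronic energy, above the complex of the two partners. Right beside it stands a barrier of 24.1 kcal/mol at ωB97M-V/def2-TZVP//B3LYP-D3(BJ)/ma-def2-SVP (with p functions on hydrogen) in a conductor-like polarizable continuum model of acetonitrile, in electronic energy, above the complex of the two partners.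

Which of the two bonds has come further at the transition state? C3-S5 is further along than S4-C3 at the transition state. Do the bonds change together or one after the other? Along the path C3-S5 changes before S4-C3. At which point of the path is each bond half changed? C3-S5 is half changed at 38% of the stretch of the path in which the bonds change, and S4-C3 is half changed at 55% of that stretch.

Then S4, C3 and S5 once more: 51% into the stretch of the path in which the bonds change, the electronic energy at B3LYP-D3(BJ)/ma-def2-SVP (with p functions on hydrogen) in a conductor-like polarizable continuum model of acetonitrile stands at 16.6 kcal/mol above the complex of the two partners; S4-C3 is 2.62 Å long (bond order 0.46), C3-S5 is 2.53 Å long (0.30). The point at 51% of that stretch is not the path's end: its energy stands 32.4 kcal/mol above the minimum at the product end of the path. The step comes out with a reaction energy of -15.8 kcal/mol at B3LYP-D3(BJ)/ma-def2-SVP (with p functions on hydrogen) in a conductor-like polarizable continuum model of acetonitrile, in electronic energy, between the minima at the two ends of the path.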